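Which bonds have to be made and which broken between the labelled atoms in `FC(F)(F)[C:8]#[N+:7][O-:2].C[C:9](C(F)(F)F)=[O:1]>>C[C@:9]1(C(F)(F)F)[O:2][N:7]=[C:8](C(F)(F)F)[O:1]1`?

As drawn, from left to right, this step is a 1,3-dipolar cycloaddition of a nitrile oxide to a carbonyl group.

Two bonds have to be made, and each joins one reactant to the other: C8-O1 links the carbon of the nitrile oxide to the carbonyl oxygen, and O2-C9 links the oxygen of the nitrile oxide to the carbonyl carbon. No bond between the labelled atoms is lost altogether; two of them are drawn with a reduced bond count instead. C8-N7, a triple bond in the nitrile oxide, is drawn as a double bond in the product, and O1-C9 drops to a single bond. The left side holds two molecules. The nitrile oxide `[O-:2][N+:7]#[C:8]C(F)(F)F` is neutral overall and is drawn with formal charges, positive on N7 and negative on O2, and a trifluoromethyl group stands on C8. The second molecule is the ketone `C[C:9](=[O:1])C(F)(F)F`, trifluoroacetone, whose carbonyl carbon C9 bears a methyl group and a trifluoromethyl group. The right side holds one molecule, `C[C@:9]1(C(F)(F)F)[O:2][N:7]=[C:8](C(F)(F)F)[O:1]1`, a five-membered ring in which O2, N7, C8, O1 and C9 follow one another. This ring carries no formal charges. C9 is a stereocentre in the product, drawn as a single configuration.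

The class is one in which two molecules become one; a single level serves throughout, B3LYP-D3(BJ)/def2-SVP in the gas phase, for geometries and harmonic frequencies too; a reaction energy here is the product side's energy less the reactant side's, taken between the separate, relaxed molecules of the two sides. This step's reaction energy: -36.5 kcal/mol in electronic energy, -33.1 kcal/mol with zero-point energy; the correction is +3.4 kcal/mol. Zero-point energy is what vibrations hold even at absolute zero; where two molecules join, part of their translation and rotation turns into new vibrations, which add to the product side's zero-point energy. Across all classes, over 22,029 computed steps in which two molecules become one (none larger than 28 non-hydrogen atoms), the median of the corrections is +4.5 kcal/mol and four in five fall between +3.4 kcal/mol and +5.6 kcal/mol; so a step of no known class is estimated by its electronic reaction energy plus 4.5 kcal/mol, with 1.1 kcal/mol as the margin. That count is mostly of cycloadditions, though, and a whole class of any kind can lie outside its margin. Within the class, over 73 counted steps, the correction has its median at +3.8 kcal/mol; +3.1 kcal/mol to +4.8 kcal/mol holds four of five; this step's own correction lies inside that range. The class's rule gives a further step's reaction energy with zero-point energy as its electronic reaction energy plus 3.8 kcal/mol, give or take 1.0 kcal/mol, that range's farthest reach from its median; such a margin covers the correction alone and says nothing of how accurate either reaction energy is. This step by the coarser rule: -32.0 kcal/mol, against -33.1 kcal/mol from the calculation, a gap of 1.1 kcal/mol, inside that rule's margin of 1.1 kcal/mol. The class's rule yields -36.5 kcal/mol plus 3.8 kcal/mol, that is -32.7 kcal/mol, and leaves 0.4 kcal/mol to the computed -33.1 kcal/mol: inside the class's margin of 1.0 kcal/mol; here the class's rule comes nearer.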